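`C[Si](C)(C)O[C@H:4](C)[C:2](=O)[N:5]=[N+:8]=[N-:1]`

Three bonds have to be made or broken here: C4-N5 forms, while C4-C2 and N5-N8 break. In the same step C2-N5 rises to a double bond, and N8-N1, drawn as a double bond in the azide, stands as a triple bond in the gas that leaves. The starting material is `C[C@@H:4](O[Si](C)(C)C)[C:2](=O)[N:5]=[N+:8]=[N-:1]`. Its chain has three carbons: a methyl group, then C4, then the carbonyl carbon C2. C2 carries the carbonyl oxygen and the azide group, a run of three nitrogens in which N5 is bonded to C2, N8 stands in the middle with a formal plus charge, and N1 is the end atom with a formal minus charge. C4 is the stereocentre and the carbon that moves. It carries a hydrogen, the methyl group and an oxygen, and that oxygen is bonded to a silicon bearing three methyl groups, a trimethylsilyl ether.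

Two molecules come out. One is dinitrogen, `[N:8]#[N:1]`, made of N8 and N1. The other is the isocyanate `C[C@H:4]([N:5]=[C:2]=O)O[Si](C)(C)C`, whose chain runs from C4 through N5 to C2, with the carbonyl oxygen still on C2. Of the azide group, N5 alone stays in this product. The hydrogen, the methyl group and the silyl ether oxygen all stay on C4, and the trimethylsilyl group stays on its oxygen. C4 now bears oxygen and nitrogen on one carbon. The drawn structures give C4 the same handedness on both sides, with N5 standing in the place that C2 held. Both products are drawn with no formal charges.

This reaction's class has a card, which rests on 34 reactions of our own computing; each is, as drawn, a Curtius rearrangement, and has a path that joins its two ends; all of them start from an acyl azide in which a secondary carbon shifts (Curtius). The level is ωB97M-V/def2-TZVP//B3LYP-D3(BJ)/def2-SVP in the gas phase, the energies are electronic, and a barrier counts from the minimum at the reactant end of the path. The card's median barrier is 26.5 kcal/mol, and eight of ten of its barriers lie between 25.7 kcal/mol and 29.6 kcal/mol. With each member left out in turn, the median of the others misses its barrier by 1.1 kcal/mol on the mean and comes within two kcal/mol for 79% of them. Made without this reaction, the estimate is 26.5 kcal/mol. The calculation gives a barrier of 26.7 kcal/mol. Among the card's barriers this one lies inside the span that holds eight of ten. The estimate is 0.2 kcal/mol too low; this miss is smaller than the card's mean error, 1.1 kcal/mol. At the saddle point, for C4-N5 eight of ten of the card's reactions have 2.19 Å to 2.26 Å, the card estimates 2.20 Å, and the calculation gives 2.26 Å; for C4-C2 eight of ten of the card's reactions have 1.60 Å to 1.64 Å, the card estimates 1.60 Å, and the calculation gives 1.63 Å; for N5-N8 eight of ten of the card's reactions have 1.75 Å to 1.81 Å, the card estimates 1.79 Å, and the calculation gives 1.75 Å. As judged by how far its bonds have changed, the saddle point is early.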